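I have `N#C[CH2:5][NH2:6]>>N#C[CH-:5][NH3+:6]` as the first reaction and `OC[CH2:9][NH:1][CH:8]=[O:7]>>[H]/[N:1]=[CH:8]/[O:7][CH2:9]CO` as the second reaction. Do the barrier of the hydrogen shift from carbon to nitrogen in the aminonitrile and the barrier of the carbon shift from nitrogen to oxygen in the formamide lie near each other, in electronic energy and in free energy alike?

I start with the first reaction. The reactant is `N#C[CH2:5][NH2:6]`. I read it from the left. A cyano group opens the chain. It hangs on C5, a saturated carbon with two hydrogens. One of these hydrogens is H5. C5 also carries N6, an amino nitrogen with two hydrogens of its own. I have the whole molecule now: a cyano group, a methylene, an amino group. Now the change. C5-H5 breaks. N6-H5 forms. C5 and N6 are bonded to each other. H5 goes from one end of their bond to the other end. I look at the product, `N#C[CH-:5][NH3+:6]`. N6 now holds three hydrogens and a formal positive charge. C5 keeps one hydrogen and bears a formal negative charge. The cyano group is drawn the same on both sides of the arrow. What is new at the end: two opposite formal charges on adjacent atoms, where the start had none.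

I move to the second reaction. The reactant is `OC[CH2:9][NH:1][CH:8]=[O:7]`. It is a formamide. C8 is the formyl carbon, with one hydrogen, a double bond to O7 and a single bond to N1. N1 has one hydrogen and one chain. C9 is a methylene and is the chain atom bonded to N1. C9 is bonded to another methylene, and that methylene bears a hydroxyl group. Now the change. C9-N1 breaks. C9-O7 forms. The chain leaves the nitrogen and lands on the carbonyl oxygen. Two further bonds change their order in the drawing. N1-C8 rises to a double bond. C8-O7 drops to a single bond. The reacting atoms C9, N1, C8 and O7 form a ring of four atoms at the transition state. I look at the product, `[H]/[N:1]=[CH:8]/[O:7][CH2:9]CO`. N1 keeps its hydrogen and is doubly bonded to C8. O7 bridges C8 and C9. The hydroxyl end is untouched. What is new at the end: a carbon-nitrogen double bond and an oxygen between two carbons, where the amide group stood. I see no formal charge on either side.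

I set the two drawings side by side. In each, one bond forms and one bond breaks. In each, one atom lets go of its partner and takes up another within the same molecule, and a nitrogen sits at one end of the move. The differences are many. A hydrogen travels in one, a carbon with its whole chain in the other. One move runs between bonded neighbours, the other across the formyl carbon. One product is drawn with charges, the other with a relocated double bond. I hold on to the travelling atom: in the first reaction a hydrogen is among the atoms whose bonds form or break, in the second reaction none is; both start from one molecule and end as one.

All barriers here stand at ωB97M-V/def2-TZVP on geometries from B3LYP-D3(BJ)/def2-SVP in the gas phase; each barrier is counted from the minimum at the reactant end of the path. Temperature 298.15 K; zero-point and thermal terms from a frequency calculation at B3LYP-D3(BJ)/def2-SVP. The first reaction's barrier in kcal/mol: electronic energy 71.4; with zero-point energy 67.4; enthalpy 67.5; free energy (harmonic, 1 atm) 67.1; free energy (low modes after Grimme, 1 M) 67.1. The barrier of the second reaction, kind by kind, in kcal/mol: 70.4 (electronic energy), 67.3 (with zero-point energy), 67.3 (enthalpy), 67.2 (free energy, harmonic, 1 atm), 67.3 (free energy, low modes after Grimme, 1 M). From 1 atm to 1 M neither free-energy barrier moves: in each reaction one species becomes one saddle point. The low modes' treatment after Grimme moves the first reaction's barrier by about 0.0 and the second's by about 0.0 kcal/mol in the last step, apart from the standard state.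

Back to my question on the hydrogen shift and the carbon shift: in electronic energy and in free energy (low modes after Grimme, 1 M) alike the two barriers lie within 1.0 kcal/mol of each other. H5 goes from the carbon C5 to the nitrogen N6, and many computed reactions share that kind of move: the first reaction's zero-point step, -4.0 kcal/mol, lies between the first and the last tenth of the 624 reactions from one molecule, where a hydrogen goes from carbon to nitrogen: median -3.9, first and last tenth -4.9 and -3.1 kcal/mol. Next comes the carbon shift from N1 to O7 through its ring of four, set in its own family: among the 2,894 reactions from one molecule with no hydrogen among the atoms whose bonds form or break, whose changing bonds close a ring of four, the zero-point step has a median of -1.9 and its first and last tenth at -3.3 and -0.8 kcal/mol: the second reaction's, -3.1 kcal/mol, lies between these two tenths. With the hydrogen shift named ahead of the carbon shift, adding zero-point energy moves the first reaction's barrier by -4.0 and the second reaction's by -3.1 kcal/mol: the first reaction's step is the lower by 0.9 kcal/mol. I count the bonds to hydrogen off the drawings. The aminonitrile has two on its methylene and two on its amino group. The formamide has one on the hydroxyl group, two on each methylene, one on the nitrogen and one on the formyl carbon. The calculation counts too: above 2,500 cm-1 the first reaction has four modes in the reactant and three at the saddle point, the second seven and seven; in both the first count equals the number of bonds to hydrogen atoms. C5-H5 is the bond to hydrogen that breaks in the aminonitrile. Every bond to hydrogen of the formamide is drawn on both sides of its arrow. Sorted by these stretches and the rest, of the two zero-point steps the modes above 2,500 cm-1 give -4.1 in the first reaction and +0.5 kcal/mol in the second, 4.6 kcal/mol apart, the lower in the first reaction; all other modes together give +0.1 in the first and -3.6 kcal/mol in the second. For a pair of one hydrogen shift and one carbon shift, the zero-point step is the lower where a hydrogen is among the atoms whose bonds form or break, as in 79 of 100 pairs of this kind. In the first reaction the bond to hydrogen that is being broken has lost its stiff stretch at the saddle point: that motion has become the way over the barrier; half a quantum of a stretch near 3,000 cm-1, some 4 kcal/mol, is no longer there to be paid.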